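Before any energy, what can be read off the drawing? In `FC(F)(F)[C:3]([CH:9]=[CH2:4])=[CH2:5].CN(C)C(=O)C[CH:2]=[O:7]>>CN(C)C(=O)C[C@H:2]1[CH2:4][CH:9]=[C:3](C(F)(F)F)[CH2:5][O:7]1` the diene carries a trifluoromethyl group on C3, and the aldehyde carbon C2 carries a methylene that bears the dimethylcarbamoyl group. In `FC(F)(F)[C:3]([CH:9]=[CH2:4])=[CH2:5].c1cc(C[CH:2]=[O:7])ccn1>>FC(F)(F)[C:3]1=[CH:9][CH2:4][C@H:2](Cc2ccncc2)[O:7][CH2:5]1` the diene is the same, and that methylene bears a 4-pyridyl ring. The varied group stands on no reacting atom: it sits one methylene away from C2.

Which bonds have to change? C4-C2 and C5-O7 form in the same step, closing a ring of six atoms. C2-O7 drops to a single bond, C4-C9 and C3-C5 drop to single bonds, and C9-C3 rises to a double bond. Can a group placed one methylene away reach the barrier at all?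

What could be said from the structures alone? The forecaster reasoned that neither group is conjugated with the carbonyl. It expected both to act mainly through inductive withdrawal and through space. It expected the amide carbonyl to pull a little more density from C2 than the pyridyl ring would, and that this should lower the aldehyde acceptor orbital slightly more. It reasoned that the polar amide carbonyl could also stabilise a developing charge separation better than the pyridyl ring would. The forecaster expected the dimethylcarbamoyl member to have the lower barrier, and it guessed a size for the gap.

Before the barriers, one convention: energies are given in electronic energy at ωB97M-V/def2-TZVP//B3LYP-D3(BJ)/def2-SVP in the gas phase and a barrier is counted from the separated molecules, unless something else is named. The members are compared by their endo transition states, and the exo ones are left out. The blind forecast that the dimethylcarbamoyl member would have the lower barrier does not hold: the barrier in electronic energy above the separated molecules at ωB97M-V/def2-TZVP//B3LYP-D3(BJ)/def2-SVP in the gas phase for the dimethylcarbamoyl member, 22.5 kcal/mol, is higher than that for the 4-pyridyl member, 21.3 kcal/mol. Set as one figure, the barrier in electronic energy above the separated molecules at ωB97M-V/def2-TZVP//B3LYP-D3(BJ)/def2-SVP in the gas phase of the 4-pyridyl member lies 1.2 kcal/mol below that of the dimethylcarbamoyl member. The blind forecast of 1.2 kcal/mol for the gap by which the dimethylcarbamoyl member would lie below the other, both barriers taken in electronic energy above the separated molecules at ωB97M-V/def2-TZVP//B3LYP-D3(BJ)/def2-SVP in the gas phase, came out 2.4 kcal/mol too large.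

What has to be known next is what each transition state looks like. The varied group stands one methylene from C2. The bond to ask about next is C4-C2, then C5-O7, and then the charges on C4, C5, C2 and O7. One definition belongs here: bond orders are Wiberg bond orders in the IAO basis and charges are IAO charges, at B3LYP-D3(BJ)/def2-SVP. How long is each forming bond, and how much charge sits on each reacting atom? The two members are about the same in the C4-C2 distance, the C5-O7 distance, the charge on C4, the charge on C5, the charge on C2 and the charge on O7, all at the transition state.

Where on the path does the saddle point stand in each member? The transition state is central in both members. And where does the step end, once the ring has closed? The reaction energy in electronic energy between the separate, relaxed molecules of the two sides at ωB97M-V/def2-TZVP//B3LYP-D3(BJ)/def2-SVP in the gas phase for the dimethylcarbamoyl member, -31.7 kcal/mol, and that for the 4-pyridyl member, -31.4 kcal/mol, are about the same.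

One question remains: how far does the barrier difference hang on the level used for the geometries? The barrier in electronic energy above the separated molecules at B3LYP-D3(BJ)/def2-SVP in the gas phase for the dimethylcarbamoyl member, 16.1 kcal/mol, is higher than that for the 4-pyridyl member, 14.8 kcal/mol.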